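`CC[C:2]#[N+:7][O-:8].COC[C:4]#[CH:1]`

An ethyl group sits on C2 of the nitrile oxide `CC[C:2]#[N+:7][O-:8]`, a small molecule whose working part is the straight run of atoms C2, N7 and O8. C2 and N7 share a triple bond, N7 carries a formal plus charge and O8 a formal minus charge. The partner is a small ether, `COC[C:4]#[CH:1]`, with a carbon-carbon triple bond between C4 and C1. C1 stands at the open end of the chain and holds one hydrogen. C4 holds a methoxymethyl group, so a methylene stands next to the reacting carbon and joins it through oxygen to a methyl. The two molecules meet end to end in a single step: C2-C4 forms between the carbon end of the nitrile oxide and the substituted alkyne carbon, and O8-C1 forms at the other end. C2-N7 drops from a triple to a double bond, and C4-C1 drops from a triple to a double bond. The product `CC[c:2]1[n:7][o:8][cH:1][c:4]1COC` has a new ring of five atoms. That ring bears the ethyl group on C2, the methoxymethyl group on C4 and the hydrogen on C1, and O8 now links N7 to C1.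

The numbers of 47 reactions of our own computing, each, as drawn, a 1,3-dipolar cycloaddition of a nitrile oxide to an alkyne, stand together on a card (a summary in numbers, counted over reactions of one class) of this reaction's class; without exception they pair a nitrile oxide with a terminal alkyne; for each the path counted is the one that bonds the substituted carbon of the alkyne to the carbon end of the dipole. All energies here are electronic, at ωB97M-V/def2-TZVP//B3LYP-D3(BJ)/def2-SVP in the gas phase, and a barrier is measured from the separated molecules. The barriers on the card centre on a median of 14.2 kcal/mol and, for eight of ten, stay between 10.7 kcal/mol and 16.7 kcal/mol. For a member left out, the estimate by the others' median lies 1.9 kcal/mol from its calculated barrier on the mean; it comes within two kcal/mol for 66% of the members. For this reaction, left out of the count, the card says 14.4 kcal/mol. Computed, this reaction's barrier comes to 13.7 kcal/mol. The range of eight in ten of the card's barriers has this one inside it. The estimate is 0.7 kcal/mol too high; this miss is smaller than the card's mean error, 1.9 kcal/mol. At the saddle point, the card has C2-C4 between 2.20 Å and 2.29 Å in eight of ten reactions and estimates 2.25 Å; calculated: 2.24 Å; the card has O8-C1 between 2.26 Å and 2.39 Å in eight of ten reactions and estimates 2.33 Å; calculated: 2.28 Å.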